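`C[C@:7](C(F)(F)C(F)(F)F)([CH2:1][CH:2]=[CH2:6])[CH:8]=[CH2:4]>>C/[C:7](C(F)(F)C(F)(F)F)=[CH:8]\[CH2:4][CH2:6][CH:2]=[CH2:1]`

`COC(OC)[C@:7](C)([CH2:1][CH:2]=[CH2:6])[CH:8]=[CH2:4]>>COC(OC)/[C:7](C)=[CH:8]/[CH2:4][CH2:6][CH:2]=[CH2:1]`

The two reactions drawn here belong to one class: read from left to right, each is a Cope rearrangement.

A single substituent on C7 separates the two reactants: the pentafluoroethyl member carries a pentafluoroethyl group there, and the dimethoxymethyl member carries a dimethoxymethyl group, one carbon bearing two methoxy groups and a hydrogen. Every other atom is drawn alike. Each reactant is an open-chain diene whose six-carbon backbone runs C6, C2, C1, C7, C8, C4, with terminal double bonds between C6 and C2 and between C8 and C4. C7 is a quaternary stereocentre holding a methyl group, the varied group, the vinyl unit of C8 and C4, and the allyl unit of C1, C2 and C6. In both reactions C6-C4 forms between the two chain ends and C1-C7 breaks. C2-C1 and C7-C8 rise to double bonds, while C6-C2 and C8-C4 drop to single bonds. The varied group thus sits directly on a reacting atom: C7 gives up its bond to C1 and becomes one end of a new double bond. Each product is again an open-chain diene, with a terminal double bond between C2 and C1 and, beyond the methylene carbons C6 and C4, an internal double bond between C8 and C7, where the methyl group and the varied group stand.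

At 1.0 kcal/mol or less a gap counts as too close to call; the kind of energy and the level stay the same throughout: electronic energy, at B3LYP-D3(BJ)/def2-SVP; the energies in both media rest on the geometries optimised in the gas phase; either member's barrier starts from the reactant at its lowest located minimum.

The barriers in the gas phase are 27.7 kcal/mol for the pentafluoroethyl member and 29.2 kcal/mol for the dimethoxymethyl member; the gap is 1.5 kcal/mol, and the lower barrier is the pentafluoroethyl member's.

In a conductor-like polarizable continuum model of toluene, the pentafluoroethyl member has a barrier of 27.8 kcal/mol and the dimethoxymethyl member one of 29.4 kcal/mol, a gap of 1.6 kcal/mol with the pentafluoroethyl member as the lower.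

Going from the gas phase to the conductor-like model of toluene, the barrier of the pentafluoroethyl member moves by +0.1 kcal/mol, that of the dimethoxymethyl member by +0.2 kcal/mol; the gap, the dimethoxymethyl member's barrier less the pentafluoroethyl member's, goes from +1.5 kcal/mol to +1.6 kcal/mol: a move of 0.1 kcal/mol.

Taking the counted pairs of the class together, 249 pairs of 192 reactions, a gap moves by 0.1 kcal/mol in the median where a barrier moves by 0.1 kcal/mol (sizes alone), and by 0.3 kcal/mol or less in eight pairs of ten; counted over the 150 pairs whose gap is called in the gas phase: the same order in the conductor-like model of toluene in 146, the other order in none, too close to call in 4; this pair is among those counted.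

With a further pair of the class in view, carry the gap over from the gas phase to the conductor-like model of toluene unchanged and allow 0.3 kcal/mol, which covers eight cases of ten; a barrier's own median move, 0.1 kcal/mol, does not exceed a gap's 0.1 kcal/mol; none of these numbers says how accurate the continuum model is.

With 0.1 kcal/mol, the move of this pair's gap lies within the allowance of 0.3 kcal/mol; the order of the two holds, with the pentafluoroethyl member the lower in the gas phase as in the conductor-like model of toluene.

How often such an estimate holds was counted on some computed cases of the class; for further cases it may hold less often.

Outside that comparison, on the same geometries, the more reliable ωB97M-V/def2-TZVP gives gas-phase barriers of 34.7 kcal/mol for the pentafluoroethyl member and 36.2 kcal/mol for the dimethoxymethyl member.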